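`C=C(c1c(F)c(F)c(F)c(F)c1F)/[CH:6]=[CH:4]\[CH:1]=[CH:5]/[CH3:8]`

What can be trusted before any number arrives? Only the drawing. C8 is a methyl carbon on C5, at one end of the chain. C6, at the other end, carries the alkene carbon that bears the pentafluorophenyl ring, while C1 and C4 between them hold only hydrogen. The step as drawn is `C=C(c1c(F)c(F)c(F)c(F)c1F)/[CH:6]=[CH:4]\[CH:1]=[CH:5]/[CH3:8]>>C=C(c1c(F)c(F)c(F)c(F)c1F)[CH2:6]/[CH:4]=[CH:1]\[CH:5]=[CH2:8]`.

The step drawn here, read from left to right, is a [1,5]-sigmatropic hydrogen shift.

What has to change? The H8-C8 bond breaks and the H8-C6 bond forms. C8-C5 and C1-C4 rise to double bonds, and C5-C1 and C4-C6 drop to single bonds.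

What would the structures alone lead one to expect? The forecaster reasoned that the barrier would be set by how well C8 and C6 could reach the hydrogen at once, with the pi system partly disrupted. It judged that the substituents would do little to change that climb. For the energy of the step, the forecaster argued that the product would lose a level of alkyl substitution and the triene conjugation. It thought that relief between the methyl group and the aryl alkene should offset part of that cost. The forecaster concluded that the step should run uphill.

Any figure needs its terms stated: the level is ωB97M-V/def2-TZVP//B3LYP-D3(BJ)/def2-SVP in the gas phase and the energies are given in electronic energy, unless something else is named; a barrier is counted from the reactant at its lowest located minimum. On those terms the calculation arrives at a barrier in electronic energy above the reactant at its lowest located minimum at ωB97M-V/def2-TZVP//B3LYP-D3(BJ)/def2-SVP in the gas phase that comes to 40.9 kcal/mol. The blind forecast of 36.0 kcal/mol for the barrier in electronic energy above the reactant at its lowest located minimum at ωB97M-V/def2-TZVP//B3LYP-D3(BJ)/def2-SVP in the gas phase came out 4.9 kcal/mol too low.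

Counted from where, though? The path begins at a minimum of its own. From that starting point the climb comes to a barrier in electronic energy above the minimum at the reactant end of the path at ωB97M-V/def2-TZVP//B3LYP-D3(BJ)/def2-SVP in the gas phase that comes to 38.0 kcal/mol.

Does the figure survive a change of method? The test is to keep the geometries and vary the level. The barrier in electronic energy above the reactant at its lowest located minimum in the gas phase, always with the saddle point and the minima on both sides as optimised at B3LYP-D3(BJ)/def2-SVP, comes to 38.9 kcal/mol at B3LYP-D3(BJ)/def2-SVP, 40.4 kcal/mol at M06-2X/6-311+G(d,p), 39.9 kcal/mol at M06-2X/6-31G(d), 39.8 kcal/mol at ωB97X-D/def2-SVP and 40.9 kcal/mol at ωB97M-V/def2-TZVP. Set against the level of the geometries, going from B3LYP-D3(BJ)/def2-SVP to M06-2X/6-311+G(d,p)//B3LYP-D3(BJ)/def2-SVP, in electronic energy in the gas phase, raises the barrier, counted from the reactant at its lowest located minimum, by 1.5 kcal/mol. In the same comparison, going from B3LYP-D3(BJ)/def2-SVP to M06-2X/6-31G(d)//B3LYP-D3(BJ)/def2-SVP, in electronic energy in the gas phase, moves the barrier, counted from the reactant at its lowest located minimum, by 1.0 kcal/mol, which counts as about the same. Likewise, going from B3LYP-D3(BJ)/def2-SVP to ωB97X-D/def2-SVP//B3LYP-D3(BJ)/def2-SVP, in electronic energy in the gas phase, moves the barrier, counted from the reactant at its lowest located minimum, by 0.9 kcal/mol, which counts as about the same.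

Where does the step lead? The path closes with a reaction energy of 1.1 kcal/mol in electronic energy between the minima at the two ends of the path at ωB97M-V/def2-TZVP//B3LYP-D3(BJ)/def2-SVP in the gas phase. The calculation also has a reaction energy of 3.5 kcal/mol in electronic energy between the minima at the two ends of the path at B3LYP-D3(BJ)/def2-SVP in the gas phase. A third count yields a reaction energy of 2.4 kcal/mol in electronic energy between the separate, relaxed molecules of the two sides at ωB97M-V/def2-TZVP//B3LYP-D3(BJ)/def2-SVP in the gas phase. The blind forecast of 4.0 kcal/mol for the reaction energy in electronic energy between the separate, relaxed molecules of the two sides at ωB97M-V/def2-TZVP//B3LYP-D3(BJ)/def2-SVP in the gas phase came out 1.6 kcal/mol too high, which counts as a hit.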